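The cyclopropyl member: `C[C:4]([CH3:2])=[CH:7]/[CH:5]=[N:8]/C1CC1>>C[C:4](=[CH2:2])/[CH:7]=[CH:5]\[NH:8]C1CC1`. The 4-bromophenyl member: `C[C:4]([CH3:2])=[CH:7]/[CH:5]=[N:8]/c1ccc(Br)cc1>>C[C:4](=[CH2:2])/[CH:7]=[CH:5]\[NH:8]c1ccc(Br)cc1`.

The two reactions shown share their class: either one, taken from left to right as drawn, is a [1,5] sigmatropic shift of hydrogen from a methyl group, cis to the imine carbon and facing the lone pair of nitrogen, to the nitrogen of a 1-azadiene, giving a dienamine.

Same in both members, as drawn: the left-hand side is a chain of C2, C4, C7, C5 and N8. C2 is a methyl carbon on C4 and carries H2, C4 carries a second methyl group, one double bond joins C4 and C7, and another joins C5 and N8. The right-hand side is a dienamine in each case, with the former H2 on N8 and a methylene end at C2. Bond changes, for both at once: H2-N8 is the new bond and H2-C2 is gone. Along the chain, C2-C4 rises to a double bond, C4-C7 drops to a single bond, C7-C5 rises to a double bond, and C5-N8 drops to a single bond. The one group that changes is the group on N8: a cyclopropyl ring in the cyclopropyl member, a 4-bromophenyl ring in the 4-bromophenyl member. Note for later: in each member a ring carbon of that group is bonded directly to N8 on both sides, which puts the group on an atom whose bonds change. The bromine stands on the ring carbon opposite the one bonded to N8.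

A reaction energy is, for both members, the difference between the reactant and the product, each at its lowest located minimum, left-hand side subtracted from right-hand side; two reaction energies within 1.0 kcal/mol of each other are too close to call; otherwise the more negative one is named as the lower; only the medium changes; the reaction energies stay electronic and at B3LYP-D3(BJ)/def2-SVP; the structures of reactants and products were optimised once, in the gas phase, and both media use them.

In the gas phase the reaction energy of the cyclopropyl member is 6.0 kcal/mol and that of the 4-bromophenyl member 1.8 kcal/mol; the 4-bromophenyl member's reaction energy is the lower of the two, by 4.2 kcal/mol.

For the reaction energy in a conductor-like polarizable continuum model of toluene the calculation returns 6.3 kcal/mol for the cyclopropyl member and 1.2 kcal/mol for the 4-bromophenyl member; the two differ by 5.1 kcal/mol, with the 4-bromophenyl member the lower.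

Subtracting the cyclopropyl member's reaction energy from the 4-bromophenyl member's gives the energy of a formal exchange: the 4-bromophenyl member's reaction forwards, the cyclopropyl member's backwards.

The shifts from the gas phase to the conductor-like model of toluene are +0.3 kcal/mol (the cyclopropyl member) and -0.6 kcal/mol (the 4-bromophenyl member); the difference was -4.2 kcal/mol and becomes -5.1 kcal/mol: a change of 0.9 kcal/mol.

Within the class (146 counted pairs from 120 reactions), this change of medium shifts a reaction energy by 0.4 kcal/mol and the difference within a pair by 0.5 kcal/mol, median sizes; in eight pairs out of ten the difference changes by at most 0.9 kcal/mol; ranking is possible in the gas phase for 95 pairs: in the conductor-like model of toluene the ranking comes out the same in 87, opposite in none, too close to call in 8; this pair was itself counted for the class.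

Looking ahead to the next pair of this class, take the difference as it stands in the gas phase and use that value in the conductor-like model of toluene: eight pairs out of ten stay within 0.9 kcal/mol; the ranking is kept in 87 of 95 ranked pairs; here the difference is no steadier than a single reaction energy, whose median shift is 0.4 kcal/mol against 0.5 kcal/mol; agreement between the two settings is counted; the accuracy of the continuum model is a separate matter.

This pair: a change of 0.9 kcal/mol in the difference, within the 0.9 kcal/mol that covers eight pairs in ten; the ranking is the same both times: the 4-bromophenyl member lies lower in the gas phase and in the conductor-like model of toluene.

How often such an estimate holds was counted on some computed cases of the class; for further cases it may hold less often.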